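`C[C:3]1=[CH:10][CH2:9][C:2](C2CCCC2)=[CH:6][CH2:5]1`

The methyl group sits on C3, which is bonded to C5, and the cyclopentyl group sits on C2, which is bonded to C9. C5 carries H5 and C9 carries H9, and the two carbons stand across the ring from each other. As drawn, the step reads `C[C:3]1=[CH:10][CH2:9][C:2](C2CCCC2)=[CH:6][CH2:5]1>>C[c:3]1[cH:10][cH:9][c:2](C2CCCC2)[cH:6][cH:5]1.[H][H]`. As drawn, from left to right, this step is a loss of dihydrogen from a cyclohexa-1,4-diene to an arene. H9-C9 and C5-H5 break, and H9-H5 forms.

From the structures one would expect both alkyl groups to be spectators, since each stands on a ring carbon that loses no hydrogen. The forecaster reasoned that the two groups would differ too little to favour either reacting carbon. Both carbon-hydrogen bonds should therefore stretch to the same extent and change together. The forecaster pictured one smooth motion with no pause along the way. One would expect the transition state to stand roughly midway between reactant and product. The forecaster argued that two strong carbon-hydrogen bonds would have to stretch well before the new bond gave anything back, and that the two hydrogens would have to close a wide starting gap.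

The path can now be followed from the reactant end. The level is B3LYP-D3(BJ)/def2-SVP in the gas phase and the energies are given in electronic energy, unless something else is named; a barrier is counted from the minimum at the reactant end of the path. The bond orders are of Wiberg's kind, in the IAO basis. The atoms to watch are H9, H5, C9 and C5: 1% into the stretch of the path in which the bonds change, the electronic energy at B3LYP-D3(BJ)/def2-SVP in the gas phase stands at 20.6 kcal/mol above the minimum at the reactant end of the path; H9-H5 is 1.63 Å long (bond order 0.04), H9-C9 is 1.15 Å long (0.87), C5-H5 is 1.15 Å long (0.87).

Where does the transition state lie? The transition state lies at 35% of the stretch of the path in which the bonds change. How do H9-H5, H9-C9 and C5-H5 stand there? 35% into the stretch of the path in which the bonds change, the electronic energy at B3LYP-D3(BJ)/def2-SVP in the gas phase stands at 46.2 kcal/mol above the minimum at the reactant end of the path; H9-H5 is 1.04 Å long (bond order 0.43), H9-C9 is 1.51 Å long (0.46), C5-H5 is 1.50 Å long (0.46). On the position of this point, the blind forecast that the transition state would be central holds: the three forming and breaking bonds have made 48% of their change in bond order at the transition state, on average: by that measure (under 40% early, over 60% late) it is central; where it lies on the way, in per cent of the stretch, is another measure.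

The climb to this transition state comes out as a 50.0 kcal/mol barrier in electronic energy above the minimum at the reactant end of the path at ωB97M-V/def2-TZVP//B3LYP-D3(BJ)/def2-SVP in the gas phase. The path's own figure is a 46.2 kcal/mol barrier in electronic energy above the minimum at the reactant end of the path at B3LYP-D3(BJ)/def2-SVP in the gas phase. The blind forecast of 44.0 kcal/mol for the barrier in electronic energy above the minimum at the reactant end of the path at B3LYP-D3(BJ)/def2-SVP in the gas phase was 2.2 kcal/mol too low.

Do C5-H5 and H9-C9 change together or one after the other? The blind forecast that the two bonds would change together along the path holds: along the path C5-H5 and H9-C9 change together. For these two bonds, H9-C9 reaches half of its change at 35% of the stretch of the path in which the bonds change, and C5-H5 reaches half of its change at 35% of that stretch. The forming bond has its own mark: H9-H5 reaches half of its change at 39% of that stretch. The blind forecast that the path would run in one stage holds: along the path the bonds change in one stage.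

Beyond the transition state, H9-H5 is the bond to look at: 94% into the stretch of the path in which the bonds change, the electronic energy at B3LYP-D3(BJ)/def2-SVP in the gas phase stands at 22.5 kcal/mol above the minimum at the reactant end of the path; H9-H5 is 0.77 Å long (bond order 0.93), H9-C9 is 2.10 Å long (0.05), C5-H5 is 2.10 Å long (0.05). The point at 94% of that stretch is not the path's end: its energy stands 24.2 kcal/mol above the minimum at the product end of the path. The calculation gives a reaction energy in electronic energy between the minima at the two ends of the path at B3LYP-D3(BJ)/def2-SVP in the gas phase that comes to -1.7 kcal/mol.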